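Question: how high is the barrier of the double hydrogen transfer from `C[CH2:2][CH2:8]N` to `[NH:4]=[C:1]=O`, and what does each of the levels applied to it say?

Start with the bonds. Two bonds to hydrogen have to be given up in the amine: C8-H8 breaks and C2-H2 breaks. Two have to be made on the other molecule: C1-H8 forms and N4-H2 forms. C8 carries the amino group and C2 is its neighbour in the chain, so the two hydrogens leave from adjacent carbons, and C8-C2 rises to a double bond. On the other side the two hydrogens arrive at adjacent atoms as well, and N4-C1 drops to a single bond. The products are `C/C=C\N` and `NC=O`; the whole step reads `C[CH2:2][CH2:8]N.O=[C:1]=[NH:4]>>C/[CH:2]=[CH:8]\N.O=[CH:1][NH2:4]`. At the saddle point the reacting atoms C1, H8, C8, C2, H2 and N4 form a ring of six atoms.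

Four bonds to hydrogen change in the same step. What does that cost? And how does the answer depend on the level at which the energy is evaluated? Before any energy, the convention: the level is B3LYP-D3(BJ)/def2-SVP in the gas phase and the energies are given in electronic energy, unless something else is named; a barrier is counted from the separated molecules. The saddle point and the minima on both sides were optimised at that level, and every other level is a single point on those geometries.

For the barriers, on the geometries optimised at B3LYP-D3(BJ)/def2-SVP, the saddle point's and those of the minima on both sides, the barrier in electronic energy above the separated molecules in the gas phase comes to 43.2 kcal/mol at B3LYP-D3(BJ)/def2-SVP, 47.6 kcal/mol at B3LYP/def2-SVP, 53.6 kcal/mol at M06-2X/def2-TZVP and 53.3 kcal/mol at ωB97M-V/def2-TZVP.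

The reaction energies belong to a separate question, namely where the products lie relative to the starting molecules. The geometry's own level yields a reaction energy in electronic energy between the separate, relaxed molecules of the two sides at B3LYP-D3(BJ)/def2-SVP in the gas phase that comes to 5.0 kcal/mol. The same level stripped of its dispersion term has a reaction energy in electronic energy between the separate, relaxed molecules of the two sides at B3LYP/def2-SVP//B3LYP-D3(BJ)/def2-SVP in the gas phase that comes to 4.7 kcal/mol. Next comes a reaction energy in electronic energy between the separate, relaxed molecules of the two sides at M06-2X/def2-TZVP//B3LYP-D3(BJ)/def2-SVP in the gas phase that comes to 6.8 kcal/mol. The fourth level returns a reaction energy in electronic energy between the separate, relaxed molecules of the two sides at ωB97M-V/def2-TZVP//B3LYP-D3(BJ)/def2-SVP in the gas phase that comes to 6.8 kcal/mol.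

Now the shifts of the barrier against the geometry's own level, in the same order. As for the dispersion term, at B3LYP-D3(BJ)/def2-SVP, in electronic energy, the D3(BJ) dispersion term lowers the barrier, counted from the separated molecules, by 4.3 kcal/mol. In electronic energy in the gas phase, the change from B3LYP-D3(BJ)/def2-SVP to M06-2X/def2-TZVP//B3LYP-D3(BJ)/def2-SVP raises the barrier, counted from the separated molecules, by 10.4 kcal/mol. In electronic energy in the gas phase, the change from B3LYP-D3(BJ)/def2-SVP to ωB97M-V/def2-TZVP//B3LYP-D3(BJ)/def2-SVP raises the barrier, counted from the separated molecules, by 10.1 kcal/mol.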